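Start with what stands on the page. The first partner, `CN(C)C(=O)c1ccc[n:4]c1`, is a six-membered ring with one ring nitrogen. That nitrogen is N4: it bears no group of its own, and a dimethylamide group sits on the ring carbon meta to it. The second partner is `N#C[CH2:5][Br:1]`, where the methylene carbon C5 is bonded to a cyano group and to Br1. As drawn, the reaction is `CN(C)C(=O)c1ccc[n:4]c1.N#C[CH2:5][Br:1]>>CN(C)C(=O)c1ccc[n+:4]([CH2:5]C#N)c1.[Br-:1]`. N4-C5 forms and C5-Br1 breaks. On the right-hand side N4 carries a formal positive charge and is bonded to C5, and Br1 stands alone as bromide.

As drawn, from left to right, this step is a Menshutkin-type alkylation of an azine at nitrogen by an alkyl halide.

The forecaster reasoned that the amide group would make N4 a weaker attacker than the nitrogen of the parent ring. The forecaster reasoned that the cyano group would make C5 unusually open to attack and that bromide should leave readily. The forecaster argued that the surrounding medium should support the charges as they separate. The forecaster judged that these effects would offset one another in setting the barrier. The forecaster pictured one displacement at C5 through a single transition state. It concluded that the two bonds would change together, that the path would have one stage and that the transition state would stand centrally.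

Now to the calculation. What follows is electronic energy at B3LYP-D3(BJ)/ma-def2-SVP (with p functions on hydrogen) in a conductor-like polarizable continuum model of acetonitrile wherever nothing else is named, with each barrier counted from the complex of the two partners; the geometries were optimised in that medium too. Bond orders are Wiberg bond orders in the IAO basis and charges are IAO charges.

Start with N4-C5 and C5-Br1: at 26% of the stretch of the path in which the bonds change the electronic energy at B3LYP-D3(BJ)/ma-def2-SVP (with p functions on hydrogen) in a conductor-like polarizable continuum model of acetonitrile is 11.0 kcal/mol above the complex of the two partners, with N4-C5 at 2.32 Å (bond order 0.15), C5-Br1 at 2.24 Å (0.73).

Where does the transition state lie? The transition state comes at 46% of the stretch of the path in which the bonds change. On its place, the blind forecast that the transition state would be central holds: the two forming and breaking bonds have made 42% of their change in bond order at the transition state, on average: by that measure (under 40% early, over 60% late) it is central; where it lies on the way, in per cent of the stretch, is another measure.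

For the height of this transition state, the calculation gives a barrier of 21.2 kcal/mol in electronic energy above the complex of the two partners at ωB97M-V/def2-TZVP//B3LYP-D3(BJ)/ma-def2-SVP (with p functions on hydrogen) in a conductor-like polarizable continuum model of acetonitrile. Beside it stands a barrier of 14.2 kcal/mol in electronic energy above the complex of the two partners at B3LYP-D3(BJ)/ma-def2-SVP (with p functions on hydrogen) in a conductor-like polarizable continuum model of acetonitrile. The blind forecast of 18.0 kcal/mol for the barrier in electronic energy above the complex of the two partners at B3LYP-D3(BJ)/ma-def2-SVP (with p functions on hydrogen) in a conductor-like polarizable continuum model of acetonitrile came out 3.8 kcal/mol too high.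

For the bonds taken singly, N4-C5 is half changed at 59% of the stretch of the path in which the bonds change, and C5-Br1 is half changed at 47% of that stretch. Concerning the sequence, the blind forecast that the two bonds would change together along the path has the numbers leaning against it: they put C5-Br1 ahead of N4-C5, though not by enough on every measure for a firm call. The forecast that the path would run in one stage holds: the path runs in one stage.

Then come N4-C5 and C5-Br1 once more: at 73% of the stretch of the path in which the bonds change the electronic energy at B3LYP-D3(BJ)/ma-def2-SVP (with p functions on hydrogen) in a conductor-like polarizable continuum model of acetonitrile is 6.7 kcal/mol above the complex of the two partners, with N4-C5 at 1.85 Å (bond order 0.65), C5-Br1 at 2.69 Å (0.19). At 73% of that stretch the path is not yet at its end: the energy there lies 24.9 kcal/mol above the minimum at the product end of the path. The step as a whole has a reaction energy of -18.2 kcal/mol in electronic energy between the minima at the two ends of the path at B3LYP-D3(BJ)/ma-def2-SVP (with p functions on hydrogen) in a conductor-like polarizable continuum model of acetonitrile.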